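A student asks: how high is the barrier on the way to this five-membered ring, and how do its two new bonds arrive?

Let us begin with the drawing, reading it group by group: `COC(=O)[CH:1]=[N+:9]=[N-:8].COC(=O)[C:7]#[C:4]C(F)(F)F>>COC(=O)[C@@H:1]1[N:9]=[N:8][C:7](C(=O)OC)=[C:4]1C(F)(F)F`. On the left, C1 carries a hydrogen and an ester group, and it is bonded to N9, which is bonded in turn to the terminal nitrogen N8. N9 bears the formal positive charge and N8 the formal negative charge. The other partner has a triple bond between C7 and C4. An ester group sits on C7 and a trifluoromethyl group on C4, so the two alkyne carbons carry different groups. The molecule on the right holds a five-membered ring. It runs through C1, N9, N8, C7 and C4. C1 keeps its hydrogen and its ester group there, C7 its ester group, and C4 its trifluoromethyl group. Two new bonds must form, C1-C4 and N8-C7. C1-N9 drops to a single bond, and C4-C7 is drawn triple on the left and double on the right.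

The step drawn here, read from left to right, is a 1,3-dipolar cycloaddition of a diazo compound to an alkyne.

Before we walk along the path, a word on the conventions. The setting, unless another is named: electronic energy, B3LYP-D3(BJ)/def2-SVP, the gas phase, with a barrier measured from the complex of the two partners. The bond orders are of Wiberg's kind, in the IAO basis.

Now watch the atoms that must meet: C1 with C4, and N8 with C7. For these two pairs, the point at 25% of the stretch of the path in which the bonds change has an electronic energy at B3LYP-D3(BJ)/def2-SVP in the gas phase of 15.7 kcal/mol above the complex of the two partners, with 2.32 Å for C1-C4 (bond order 0.20), 2.51 Å for N8-C7 (0.12).

Where does the transition state lie? The transition state lies at 37% of the stretch of the path in which the bonds change. For the height of that saddle point, the calculation arrives at a barrier that comes to 17.3 kcal/mol above the complex of the two partners, in electronic energy at B3LYP-D3(BJ)/def2-SVP in the gas phase. Right beside it stands a barrier that comes to 18.2 kcal/mol above the complex of the two partners, in electronic energy at ωB97M-V/def2-TZVP//B3LYP-D3(BJ)/def2-SVP in the gas phase.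

How far have the two forming bonds changed at that saddle point? At the transition state the two forming bonds stand, on average, at 27% of their change in bond order; under 40% counts as early and over 60% as late, so it is early; the per cent of the stretch measures something else, the place on the way.

Do C1-C4 and N8-C7 change together, or one after the other? Along the path C1-C4 changes before N8-C7. In numbers, C1-C4 reaches half of its change at 46% of the stretch of the path in which the bonds change, and N8-C7 reaches half of its change at 63% of that stretch. Along the path the bonds change in one stage.

Now turn back to the ring atoms and look at C1-C4 and N8-C7 again. For this pair, the point at 98% of the stretch of the path in which the bonds change has an electronic energy at B3LYP-D3(BJ)/def2-SVP in the gas phase of 23.9 kcal/mol below the complex of the two partners, with 1.54 Å for C1-C4 (bond order 0.97), 1.53 Å for N8-C7 (1.00). At 98% of that stretch the path is not yet at its end: the energy there lies 15.6 kcal/mol above the minimum at the product end of the path. The calculation gives a -39.5 kcal/mol reaction energy between the minima at the two ends of the path, in electronic energy at B3LYP-D3(BJ)/def2-SVP in the gas phase.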